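The bonds to be made and broken can be read off the labels in `CC[C:3]#[N+:9][CH2-:6].C[C:1]#[C:2]c1cccnc1>>CC[C:3]1=[N:9][CH2:6][C:1](C)=[C:2]1c1cccnc1`. As drawn, from left to right, this step is a 1,3-dipolar cycloaddition of a nitrile ylide to an alkyne. Two bonds form and none breaks: C3-C2 joins the ethyl-bearing carbon of the ylide to the alkyne carbon that holds the pyridine ring, and C6-C1 joins the methylene end of the ylide to the alkyne carbon that holds the methyl group. In the ylide, C3 is triple-bonded to N9, which bears the formal positive charge, and N9 is singly bonded to C6, which bears the formal negative charge. The pyridine ring is attached through the ring carbon separated from the ring nitrogen by one other carbon. C2-C1 is a triple bond in the alkyne and a double bond in the product. The link between C3 and N9 is triple in the ylide and double in the product, which carries no formal charges. The product is a five-membered ring running C3, N9, C6, C1, C2 and back to C3. Every barrier here is an electronic energy at B3LYP-D3(BJ)/def2-SVP; a barrier is counted from the separated molecules; nothing was optimised in a solvent model: the gas-phase geometries are kept, and the energy in such a model is computed on them as they are. For this step the calculation gives a barrier of 5.8 kcal/mol in the gas phase and of 6.8 kcal/mol in a conductor-like polarizable continuum model of toluene, a shift of +1.0 kcal/mol with the change of medium. With 305 steps of this class counted, the median of the shifts is +1.0 kcal/mol, and +0.6 kcal/mol to +1.4 kcal/mol is the span of eight in ten; this step belongs to those counted and lies within that span. Turning to a further step of this class, add 1.0 kcal/mol to its barrier in the gas phase to estimate the one in the conductor-like model of toluene, in most cases within 0.4 kcal/mol, the span's greatest distance from the median; the margin tells how well the one medium's barrier can stand in for the other's, nothing on the continuum model's accuracy. Put to this step, the rule gives 5.8 kcal/mol plus 1.0 kcal/mol, or 6.8 kcal/mol: to the tenth the barrier computed in the conductor-like model of toluene; with nothing added the gap would be 1.0 kcal/mol.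

How often such an estimate holds was counted on some computed cases of the class; for further cases it may hold less often.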